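Look at the board with me: `C[O:2][NH:8][CH2:11][NH:10]N` is the starting molecule of the first reaction, and beside it `Oc1nc([NH2:5])[cH:1][nH]1` is the starting molecule of the second reaction.

Read the open chain from its methyl end. The methyl group sits on O2, and O2 is bonded to N8. N8 carries one hydrogen and is bonded to C11, a methylene carbon. C11 is bonded to N10, N10 carries one hydrogen, and N10 is bonded to a terminal amino group. You have six heavy atoms in a row, no ring and no formal charge, and hydrogens on every atom of the chain apart from O2.

The other drawing is a ring of five atoms, three carbons and two nitrogens. Go round it from the carbon that bears the hydroxyl group: that carbon stands between the two ring nitrogens. One of these nitrogens carries a hydrogen, the other carries none. Next to the bare nitrogen stands the carbon that bears the amino group with N5. Next to that carbon stands C1, which carries H1 and closes the ring through the nitrogen with the hydrogen. Here the hydrogens sit on N5, on C1, on the hydroxyl oxygen and on one ring nitrogen.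

What happens to them? The first reaction runs as `C[O:2][NH:8][CH2:11][NH:10]N>>C[O:2][CH2:11][NH:8][NH:10]N`. Four bonds change in it. O2-N8 breaks and C11-N10 breaks, while C11-O2 forms and N8-N10 forms. Follow the atoms along the new chain. The methyl group still sits on O2, but O2 now carries C11; C11 carries N8; N8 carries N10; and N10 still carries the terminal amino group. N8 and C11 stay neighbours throughout. The four atoms O2, N8, N10 and C11 are the reacting atoms, and at the transition state they form a ring of four atoms. Every hydrogen stays on the atom that bore it, and the product has no formal charge. What stands at the end and was absent at the start is a carbon-oxygen bond on the oxygen of the methyl group's neighbour, and a run of three nitrogens.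

The second reaction runs as `Oc1nc([NH2:5])[cH:1][nH]1>>Oc1nc([NH3+:5])[c-:1][nH]1`. Two bonds change in it. C1-H1 breaks and N5-H1 forms. H1 passes from the ring carbon to the amino nitrogen, the five ring atoms stay as they are drawn, and the hydroxyl group and the hydrogen on the ring nitrogen stay in place. At the end N5 carries three hydrogens and a formal positive charge, and C1 carries no hydrogen and a formal negative charge. The ring carbon bearing N5 stands between the two charged atoms.

The two reactions differ in much. One rearranges an open chain, the other shifts an atom on a ring; one ends uncharged, the other with formal charges of both signs; one moves heavy atoms to new partners, the other moves a hydrogen between two heavy atoms. Both start uncharged, and each holds one oxygen and three nitrogens, with the two carbons of the chain against the three of the ring. Side by side on the board, in the second reaction a hydrogen is among the atoms whose bonds form or break, in the first reaction none is; both start from one molecule and end as one; the two are paired because their electronic barriers lie within 5.0 kcal/mol, their heavy atoms within three, they share no molecule and are not of one class.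

What does the calculation find for the chain and for the ring? All barriers here stand at ωB97M-V/def2-TZVP on geometries from B3LYP-D3(BJ)/def2-SVP in the gas phase; each barrier is counted from the minimum at the reactant end of the path. Temperature 298.15 K; zero-point and thermal terms from a frequency calculation at B3LYP-D3(BJ)/def2-SVP. From electronic energy to free energy, the first reaction's barrier in kcal/mol reads 79.1 (electronic energy), 75.3 (zero-point energy added), 75.6 (enthalpy), 75.6 (free energy, harmonic, 1 atm), 75.2 (free energy, low modes after Grimme, 1 M). For the second reaction, in kcal/mol: 76.9 in electronic energy, 74.1 with zero-point energy, 73.7 as an enthalpy, 74.2 as a free energy (harmonic, 1 atm), 74.2 as a free energy (low modes after Grimme, 1 M). A move of the standard state from 1 atm to 1 M changes neither free-energy barrier: one species goes in and one saddle point comes out in each reaction. Apart from the standard state, the last step moves the first reaction's barrier by -0.4 and the second's by 0.0 kcal/mol: the low modes' treatment after Grimme.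

In electronic energy the first reaction's barrier is the higher by 2.2 kcal/mol; in free energy (low modes after Grimme, 1 M) the two lie within 1.0 kcal/mol of each other: the gap has closed to within that mark. Zero-point energy gives -1.0, the step to enthalpy +0.7, the step to free energy -0.5 and the last step -0.4 kcal/mol to the first reaction's barrier less the second's: in sum -1.2 kcal/mol, from +2.2 kcal/mol in electronic energy to +1.0 kcal/mol in free energy (low modes after Grimme, 1 M); a plus raises the first reaction's barrier against the second's. No other step moves the gap as far as zero-point energy does; that step leads in 74 of every 100 pairs of this kind (a hydrogen at the changing bonds in one reaction alone; both from one molecule to one) chosen as this one is, computed alike, in which one step leads at all; what zero-point energy gives, the step to enthalpy takes back in part. With zero-point energy the first reaction's barrier changes by -3.8 and the second reaction's by -2.8 kcal/mol: the lower step is the first reaction's.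

Back on the ring, C1-H1 sits on the carbon between the carbon that bears N5 and the ring nitrogen that carries a hydrogen. As drawn, the first reaction starts with nine bonds to hydrogen, the second with five. The first reaction has nine modes above 2,500 cm-1 in the reactant and nine at the saddle point; the second has five and four; in both the first count equals the number of bonds to hydrogen atoms; the second reaction has one such mode fewer at its saddle point and one bond to hydrogen that breaks, C1-H1; the first reaction has none fewer and none that breaks. The first reaction's zero-point step has -0.1 from the modes above 2,500 cm-1 and -3.7 kcal/mol from all other modes together, the second's -5.2 and +2.4 kcal/mol: the part of the modes above 2,500 cm-1 is the lower in the second reaction. In the first reaction no mode above 2,500 cm-1 is missing, and all other modes together take 3.7 kcal/mol. In this pair the two zero-point steps stand the other way round; in 79 of 100 pairs of this kind the zero-point step is the lower where a hydrogen is among the atoms whose bonds form or break; this share is counted over all pairs of the kind, and asks only which zero-point step is the lower.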